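The forecaster saw the structures, the bonds that change, the level and the medium. It saw no number of the calculation. I start from the same place. The step as drawn is `N#Cc1cccc([N:6]=[N+:4]=[N-:5])c1.O=[N+]([O-])[C:3]1=[CH:9]CCC1>>N#Cc1cccc([N:6]2[N:4]=[N:5][C@@:3]3([N+](=O)[O-])CCC[C@@H:9]23)c1`.

The step drawn here, read from left to right, is a 1,3-dipolar cycloaddition of an azide to an alkene.

Partner A is `N#Cc1cccc([N:6]=[N+:4]=[N-:5])c1`, which bears N4, N5 and N6, and partner B is `O=[N+]([O-])[C:3]1=[CH:9]CCC1`, which bears C3 and C9.

I read the drawing before anything else. N6 carries the aryl ring with its cyano group. N5 is the terminal nitrogen. N4 stands between them. C3 carries the nitro group. C9 carries a hydrogen. Both carbons belong to the ring of partner B, and that ring has five atoms. Two bonds form, N6-C9 and N5-C3. C9-C3 drops to a single bond, and so does N4-N6. The product has a second five-membered ring, made of three nitrogens and two carbons. The nitro group stays on C3. The aryl ring stays on N6. That much is fixed, and I commit to it.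

Now the forecaster's reasoning. The forecaster reasoned that both bonds would form in one event. It mistook C3 for the electron-poor end of the double bond, which in this nitroalkene is C9, and reasoned that the bond to C3 would lag. It expected N5-C3 to be the longer and less developed bond at the transition state. It expected N6-C9 to be shorter and more advanced. It guessed a length for each bond on those grounds of its own.

The barrier came next for the forecaster. It reasoned that the nitro group would make partner B reactive toward the azide. It thought the cyano group would create a mismatch and push the barrier up. It reasoned that joining two molecules would carry an entropy penalty in free energy. It guessed a barrier from those terms.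

One question remained for it. The forecaster reasoned that two partial bonds and a ring still open would leave the structure distant from the product. The forecaster judged that the transition state would be central.

I turn to the calculation. The path has a single stage. The transition state carries a single imaginary frequency of 371i cm-1. Of the stretching of the two forming bonds in the imaginary mode, N5-C3 makes up 62%.

I take the bond from N6 now. The optimised structure has an N6-C9 distance of 2.11 Å at the transition state. The forecast of 2.12 Å for N6-C9 proved 0.01 Å too long, which counts as a hit.

The bond from N5 is next. This one shows an N5-C3 distance of 2.19 Å. The forecast of 2.40 Å for N5-C3 proved 0.21 Å too long.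

Once the ring has closed, the distances are an N6-C9 distance of 1.47 Å at the product end of the path and an N5-C3 distance of 1.48 Å.

Now the electrons. The bond orders are of Wiberg's kind, in the IAO basis and the charges are IAO charges, at B3LYP-D3(BJ)/def2-SVP. The calculation places a bond order of 0.34 for N6-C9 at the transition state and a bond order of 0.31 for N5-C3. Beside them stand a bond order of 1.44 for C9-C3 and a bond order of 2.14 for N4-N5. N6-C9 stands at 36% of its change in bond order, and N5-C3 stands at 32% of its change in bond order. On average the two forming bonds stand at 34% of their change in bond order. N6-C9 and N5-C3 are about equally far along at the transition state. Along the path N6-C9 and N5-C3 change together. The blind forecast that the transition state would be central does not hold: the transition state is early.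

What about charge between the partners? The transition state holds a net charge of -0.01 e on partner A at the transition state and a net charge of 0.01 e on partner B at the transition state. Along the path I note N6 with a charge of -0.25 e at the reactant end of the path, then N6 with a charge of -0.17 e at the transition state.

Now the energies. Unless the sentence names something else, read every energy as free energy (harmonic, 1 M) at ωB97M-V/def2-TZVP on geometries from B3LYP-D3(BJ)/def2-SVP in the gas phase and every barrier as measured from the separated molecules. Across the whole step the calculation gives a -17.9 kcal/mol reaction energy in free energy (harmonic, 1 M) between the separate, relaxed molecules of the two sides at ωB97M-V/def2-TZVP//B3LYP-D3(BJ)/def2-SVP in the gas phase. How high is the climb? The computed answer is a barrier of 27.6 kcal/mol in free energy (harmonic, 1 M) above the separated molecules at ωB97M-V/def2-TZVP//B3LYP-D3(BJ)/def2-SVP in the gas phase. The blind forecast of 29.0 kcal/mol for the barrier in free energy (harmonic, 1 M) above the separated molecules at ωB97M-V/def2-TZVP//B3LYP-D3(BJ)/def2-SVP in the gas phase proved 1.4 kcal/mol too high, which counts as a hit.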